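`Fc1cc(F)cc([C@@H:5]([CH:9]=[CH2:8])[S:1][C:4]#[N:2])c1`

Let us start from the ring on the board, six atoms: S1, C4, N2, C8, C9 and C5. Walk round it and every link but one is already drawn in the reactant: S1 is bonded to C5 and to C4, C4 to N2, C8 to C9, and C9 to C5. The missing link is N2-C8. We write the reaction beneath the ring: `Fc1cc(F)cc([C@@H:5]([CH:9]=[CH2:8])[S:1][C:4]#[N:2])c1>>Fc1cc(F)cc(/[CH:5]=[CH:9]\[CH2:8][N:2]=[C:4]=[S:1])c1`.

As drawn, from left to right, this step is a [3,3]-sigmatropic rearrangement of an allylic cyanate or thiocyanate to an isocyanate or isothiocyanate.

On the left, `[CH2:8]=[CH:9][C@@H:5]([S:1][C:4]#[N:2])c1cc(F)cc(F)c1`, C5 carries the difluorophenyl ring, a hydrogen, the vinyl group made of C9 and C8, and the sulfur S1. C4 is the carbon of the thiocyanate group, with a triple bond to N2 and a single bond to S1. On the right, `Fc1cc(F)cc(/[CH:5]=[CH:9]\[CH2:8][N:2]=[C:4]=[S:1])c1`, N2 stands on the methylene carbon C8, C4 sits between N2 and S1 with a double bond to each, and C5 is an alkene carbon joined to C9. So N2-C8 forms and S1-C5 breaks. In the same step C9-C8 drops to a single bond, C5-C9 rises to a double bond, C4-S1 rises to a double bond, and the triple bond N2-C4 becomes a double bond.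

What stays open is how high the path climbs, where the saddle point lies on it, and in what order S1-C5 and N2-C8 change. Two conventions go up in the corner of the board. By bond order is meant the Wiberg bond order in the IAO basis, by charge the IAO charge. We work in the setting, unless another is named: electronic energy, B3LYP-D3(BJ)/def2-SVP, the gas phase; a barrier is measured from the minimum at the reactant end of the path. The path has a single stage. We walk it from the reactant end.

Look at the bonds S1-C5 and N2-C8: at 26% of the stretch of the path in which the bonds change the electronic energy at B3LYP-D3(BJ)/def2-SVP in the gas phase is 11.8 kcal/mol above the minimum at the reactant end of the path, with N2-C8 at 2.65 Å (bond order 0.07), S1-C5 at 2.34 Å (0.56).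

Where does the transition state lie? The transition state is reached at 54% of the stretch of the path in which the bonds change.

How high is it? Its height is a barrier of 15.4 kcal/mol above the minimum at the reactant end of the path, in electronic energy at B3LYP-D3(BJ)/def2-SVP in the gas phase. Beside it stands a barrier of 25.6 kcal/mol above the minimum at the reactant end of the path, in electronic energy at ωB97M-V/def2-TZVP//B3LYP-D3(BJ)/def2-SVP in the gas phase.

Do S1-C5 and N2-C8 change together or one after the other? Along the path N2-C8 lags behind S1-C5.

At which point is each of the two bonds half changed? S1-C5 is half changed at 37% of the stretch of the path in which the bonds change, and N2-C8 is half changed at 70% of that stretch.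

Now we look again at S1-C5 and N2-C8: at 77% of the stretch of the path in which the bonds change the electronic energy at B3LYP-D3(BJ)/def2-SVP in the gas phase is 9.8 kcal/mol above the minimum at the reactant end of the path, with N2-C8 at 1.83 Å (bond order 0.62), S1-C5 at 2.86 Å (0.09). At 77% of that stretch the path is not yet at its end: the energy there lies 25.0 kcal/mol above the minimum at the product end of the path. The calculation gives a reaction energy between the minima at the two ends of the path, in electronic energy at B3LYP-D3(BJ)/def2-SVP in the gas phase that comes to -15.2 kcal/mol. B3LYP-D3(BJ)/def2-SVP puts this step's reaction energy too low: on the same geometries ωB97M-V/def2-TZVP gives -6.5 kcal/mol.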